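We begin with what the forecaster could see: the structures, the bonds that change, the level, the medium and the question asked. It could see no number of the calculation.

So we write the step across the board, as it saw it: `[CH:7]#[N+:4][CH2-:3].C[C:5]#[C:8]C1CCCC1>>C[C:5]1=[C:8](C2CCCC2)[CH:7]=[N:4][CH2:3]1`. The step drawn here, read from left to right, is a 1,3-dipolar cycloaddition of a nitrile ylide to an alkyne. Partner A is `[CH:7]#[N+:4][CH2-:3]`, which bears C3, N4 and C7, and partner B is `C[C:5]#[C:8]C1CCCC1`, which bears C5 and C8. Two bonds form, C7-C8 and C3-C5. The product is a five-membered ring. In partner B, C5 carries a methyl group and C8 carries a cyclopentyl ring.

Now we follow the forecaster's reasoning. The forecaster reasoned that partner A should be a very reactive dipole, with a high-lying occupied orbital on C3 that would donate into the empty orbital of the alkyne. The forecaster judged the alkyne neither activated nor strongly deactivated, and it expected the methyl and cyclopentyl groups to add some resistance to the climb. The forecaster concluded that the barrier should not be negligible. For the transition state, the forecaster expected a tighter contact at C3-C5 than at C7-C8, with C3 meeting C5 and its single methyl group; it took C3 for the nucleophilic end, probably wrongly, since in a simple nitrile ylide that is usually the nitrile carbon, here C7. It reasoned that C7 would, on that probably mistaken premise, be the less nucleophilic end and that the cyclopentyl group on C8 would push that contact out. The forecaster reasoned that a highly reactive dipole and a strongly exergonic ring formation should place the transition state early, with long forming bonds.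

Now we turn to the calculation. Energies are given in free energy (low modes after Grimme, 1 M) at ωB97M-V/def2-TZVP//B3LYP-D3(BJ)/def2-SVP in the gas phase and a barrier is counted from the complex of the two partners, unless something else is named. By bond order is meant the Wiberg bond order in the IAO basis, by charge the IAO charge, at B3LYP-D3(BJ)/def2-SVP.

The calculation locates a saddle point with a single imaginary frequency of 402i cm-1, and along the path the bonds change in one stage. Reaching that saddle point costs a barrier of 18.3 kcal/mol above the complex of the two partners, in free energy (low modes after Grimme, 1 M) at ωB97M-V/def2-TZVP//B3LYP-D3(BJ)/def2-SVP in the gas phase. The blind forecast of 15.0 kcal/mol for the barrier in free energy (low modes after Grimme, 1 M) above the complex of the two partners at ωB97M-V/def2-TZVP//B3LYP-D3(BJ)/def2-SVP in the gas phase proved 3.3 kcal/mol too low. The step as a whole comes with a reaction energy of -78.7 kcal/mol between the minima at the two ends of the path, in free energy (low modes after Grimme, 1 M) at ωB97M-V/def2-TZVP//B3LYP-D3(BJ)/def2-SVP in the gas phase.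

Next we look at the two forming bonds in the optimised structure, which has C7-C8 at 2.45 Å at the transition state. The forecast of 2.55 Å for C7-C8 proved 0.10 Å too long, which counts as a hit. The other forming bond comes in as C3-C5 at 2.43 Å. The forecast of 2.25 Å for C3-C5 proved 0.18 Å too short. For scale, we write next to them C7-C8 at 1.48 Å at the product end of the path and C3-C5 at 1.51 Å.

How far have the bonds come at the saddle point? We write down a bond order of 0.21 for C7-C8 at the transition state and a bond order of 0.22 for C3-C5. Beside them we add a bond order of 2.56 for C8-C5 and a bond order of 1.47 for N4-C3. At the transition state, C3-C5 and C7-C8 are about equally far along. On average the two forming bonds stand at 20% of their change in bond order at the transition state. The blind forecast that the transition state would be early holds: the transition state is early.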